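The cyclopropyl member: `C1CC1[C@@H]1C[C@H:1]2[CH:3]=[CH:9][C@@H:5]1[N:8]=[N:7]2>>C1CC1[C@@H]1C[CH:1]=[CH:3][CH:9]=[CH:5]1.[N:7]#[N:8]`

The acetyl(methyl)amino member: `CC(=O)N(C)[C@@H]1C[C@H:1]2[CH:3]=[CH:9][C@@H:5]1[N:8]=[N:7]2>>CC(=O)N(C)[C@@H]1C[CH:1]=[CH:3][CH:9]=[CH:5]1.[N:7]#[N:8]`

Taken from left to right as drawn, each of the two reactions is a retro-Diels-Alder loss of dinitrogen from the bridged adduct of an azine and an alkene or allene.

Same in both members: the left-hand side is one bridged bicycle, the right-hand side two molecules, a cyclohexadiene and dinitrogen. On the left, C1 and C5 are the bridgeheads, and three two-atom bridges run between them: N7 and N8 joined by a double bond, C3 and C9 joined by a double bond, and a saturated pair of carbons, one methylene and one carrying the substituent. On the right, the two nitrogen atoms form their own molecule and the carbons form a six-membered ring.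

Bonds: C1-N7 and N8-C5 break. N7-N8 rises to a triple bond. C1-C3 and C5-C9 each rise to a double bond, and C9-C3 drops to a single bond.

The one change from member to member is the substituent: a cyclopropyl group in the cyclopropyl member, an acetyl(methyl)amino group, attached through its nitrogen, in the acetyl(methyl)amino member. On the left it stands on the unlabelled carbon bonded to C5, next to that bridgehead, and the methylene carbon lies between it and C1. On the right it stands on the same carbon, a saturated ring carbon next to C5, now an end of the diene.

The level B3LYP-D3(BJ)/def2-SVP and electronic energy are common to the four reaction energies; two reaction energies within 1.0 kcal/mol of each other are too close to call; otherwise the more negative one is named as the lower; a reaction energy is, for both members, the difference between the separate, relaxed molecules of the two sides, left-hand side subtracted from right-hand side; reactants and products keep their gas-phase structures, and the solvent model is applied to these in a single-point calculation.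

Taken in the gas phase, the reaction energy is -34.4 kcal/mol in the cyclopropyl member's case and -36.0 kcal/mol in the acetyl(methyl)amino member's; the two differ by 1.6 kcal/mol, with the acetyl(methyl)amino member the lower.

For the reaction energy in a conductor-like polarizable continuum model of acetonitrile the calculation returns -31.2 kcal/mol for the cyclopropyl member and -33.2 kcal/mol for the acetyl(methyl)amino member: a difference of 2.0 kcal/mol, and the acetyl(methyl)amino member lies lower.

Subtracting the cyclopropyl member's reaction energy from the acetyl(methyl)amino member's gives the energy of a formal exchange: the acetyl(methyl)amino member's reaction forwards, the cyclopropyl member's backwards.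

As the medium changes, the cyclopropyl member's reaction energy shifts by +3.2 kcal/mol, the acetyl(methyl)amino member's by +2.8 kcal/mol: the difference goes from -1.6 kcal/mol to -2.0 kcal/mol, a change of 0.4 kcal/mol.

For this class the count runs over 416 pairs, which draw on 385 reactions: one reaction energy shifts by 2.4 kcal/mol and a pair's difference by 0.3 kcal/mol (median sizes); in eight pairs out of ten the difference changes by 0.7 kcal/mol at most; a lower member can be named in the gas phase in 191 pairs: in the conductor-like model of acetonitrile the same member is lower in 157, the other in none, and the call is too close in 34; this pair was itself counted for the class.

If a pair is a new one of this class, the difference in the gas phase is kept as the estimate in the conductor-like model of acetonitrile, with 0.7 kcal/mol either way covering eight cases out of ten; of the 191 ranked pairs the ranking survives in 157; a difference changes by 0.3 kcal/mol in the median, a reaction energy on its own shifts by 2.4 kcal/mol: at least twice as much; agreement between the two settings is counted; the accuracy of the continuum model is a separate matter.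

This pair: a change of 0.4 kcal/mol in the difference, within the 0.7 kcal/mol that covers eight pairs in ten; in the gas phase as in the conductor-like model of acetonitrile, the lower reaction energy belongs to the acetyl(methyl)amino member.

How often such an estimate holds was counted on some computed cases of the class; for further cases it may hold less often.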